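`C=[C:9](C)[CH:6]=O.CC[NH:7]C`

Start with what is drawn. C6 is an aldehyde carbon: it carries its own hydrogen and a double bond to oxygen, and it hangs on C9. C9 also holds a methyl group and a methylene end. The partner is a secondary amine whose nitrogen, N7, carries an ethyl group, a methyl group and H7. The reaction as drawn is `C=[C:9](C)[CH:6]=O.CC[NH:7]C>>CC[N:7](C)[CH:6]=O.C=[CH:9]C`.

Reading across the arrow, the two partners trade. The formyl group ends up on nitrogen, giving the formamide `CC[N:7](C)[CH:6]=O`, and H7 ends up on C9, giving propene, `C=[CH:9]C`. On N7, C6 takes the place of H7, while the ethyl and methyl groups stay where they are. On C9, H7 takes the place of C6, and the methyl group and the methylene end stay too. So two bonds form, N7-C6 and H7-C9, and two break, N7-H7 and C9-C6. At the transition state the reacting atoms form a ring of four atoms.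

That leaves a few things to ask. How high is the barrier for this trade? Where along the path does the transition state lie? Do the four bonds change together or one after the other? And which of the two new bonds has come further at the top?

For the numbers that come, barriers are counted from the complex of the two partners; unless something else is named they are given in electronic energy, in the gas phase, at B3LYP-D3(BJ)/def2-SVP. Bond orders are Wiberg bond orders in the IAO basis.

The two gaps to watch are N7 to C6 and H7 to C9, and at 1% of the stretch of the path in which the bonds change the electronic energy at B3LYP-D3(BJ)/def2-SVP in the gas phase is 8.5 kcal/mol above the complex of the two partners, with H7-C9 at 2.57 Å (bond order 0.00), N7-C6 at 2.13 Å (0.23), N7-H7 at 1.02 Å (0.91), C9-C6 at 1.53 Å (0.97).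

Next comes the top of the climb. The transition state comes at 62% of the stretch of the path in which the bonds change, and judged by how far the bond changes have come, the transition state is central. The saddle point carries a 62.8 kcal/mol barrier in electronic energy above the complex of the two partners at B3LYP-D3(BJ)/def2-SVP in the gas phase. Beside it stands a 66.0 kcal/mol barrier in electronic energy above the complex of the two partners at ωB97M-V/def2-TZVP//B3LYP-D3(BJ)/def2-SVP in the gas phase.

Now the four bonds, taken in pairs. The path runs in one stage. For the two bonds to C6, N7-C6 reaches half of its change at 49% of the stretch of the path in which the bonds change, and C9-C6 reaches half of its change at 56% of that stretch. For the two bonds to H7, N7-H7 reaches half of its change at 63% of that stretch, and H7-C9 reaches half of its change at 65% of that stretch. Compared bond against bond, N7-C6 is further along than H7-C9 at the transition state, and at the transition state, C9-C6 is further along than H7-C9. And what of the two bonds that break? At the transition state, N7-H7 is less advanced than C9-C6.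

Over the top, the atoms to watch are H7, N7 and C9 again, and at 74% of the stretch of the path in which the bonds change the electronic energy at B3LYP-D3(BJ)/def2-SVP in the gas phase is 41.4 kcal/mol above the complex of the two partners, with H7-C9 at 1.08 Å (bond order 0.77), N7-C6 at 1.54 Å (0.90), N7-H7 at 1.61 Å (0.08), C9-C6 at 2.22 Å (0.11). At 74% of that stretch the path is not yet at its end: the energy there lies 54.5 kcal/mol above the minimum at the product end of the path. The step comes out with a reaction energy of -13.1 kcal/mol in electronic energy between the minima at the two ends of the path at B3LYP-D3(BJ)/def2-SVP in the gas phase.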